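`O=c1o[cH:2][cH:1][cH:5][cH:3]1.CC/[CH:6]=[CH:9]\C>>CC[C@@H:6]1[C@H:3]2C(=O)O[C@H:2]([CH:1]=[CH:5]2)[C@@H:9]1C`

`O=c1o[cH:2][cH:1][cH:5][cH:3]1.C/[CH:9]=[CH:6]\Cl>>C[C@H:9]1[C@@H:2]2OC(=O)[C@@H:3]([CH:5]=[CH:1]2)[C@H:6]1Cl`

The two reactions drawn here belong to one class: read from left to right, each is a Diels-Alder reaction of a 2-pyrone with an alkene.

The ethyl member and the chloro member share one diene, the pyrone: a six-membered ring of five carbon atoms and one oxygen atom, with double bonds at C3-C5 and C1-C2. C2 carries the ring oxygen, and C3 is bonded to the carbonyl carbon, which completes the ester group of the ring. In each member the partner is an alkene with its double bond at C6-C9 and a methyl group on C9. Two bonds form, C3-C6 and C2-C9, and no bond breaks. C3-C5, C1-C2 and C6-C9 each drop to a single bond, and C5-C1 rises to a double bond. The one group that is changed stands on C6: an ethyl group in the ethyl member, a chlorine atom in the chloro member. It therefore sits directly on an atom that gains a bond, the alkene carbon that becomes bonded to C3. Each product is a bicyclic lactone with C2 and C3 as its bridgeheads. Three two-atom bridges join them: the ester group, C5-C1 and C6-C9.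

The numbers compared are electronic energies in the gas phase; the zero of both barriers is the separated molecules; gaps of 1.0 kcal/mol or less are left uncalled; one set of geometries, from B3LYP-D3(BJ)/def2-SVP, serves both levels.

The ethyl member's barrier stands at 28.0 kcal/mol and the chloro member's at 29.2 kcal/mol at B3LYP/def2-SVP: the ethyl member has the lower one, by 1.2 kcal/mol.

The barriers at B3LYP-D3(BJ)/def2-SVP are 16.3 kcal/mol for the ethyl member and 18.4 kcal/mol for the chloro member: the ethyl member has the lower one, by 2.1 kcal/mol.

Going from B3LYP/def2-SVP to B3LYP-D3(BJ)/def2-SVP, the barrier of the ethyl member moves by -11.7 kcal/mol, that of the chloro member by -10.8 kcal/mol; taken as the chloro member's barrier less the ethyl member's, the gap is +1.2 kcal/mol at B3LYP/def2-SVP and +2.1 kcal/mol at B3LYP-D3(BJ)/def2-SVP, a move of 0.9 kcal/mol.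

Across 178 counted pairs of 125 reactions in this class, a single barrier moves by a median of 11.0 kcal/mol, the gap of a pair by a median of 0.8 kcal/mol, signs left aside; eight of ten gaps keep within 1.4 kcal/mol; the order that is called at B3LYP/def2-SVP, in 122 pairs, stands at B3LYP-D3(BJ)/def2-SVP in 107, is turned round in 1 and is too close to call in 14; this pair is one of those counted.

As for a further pair of this class, what the gap is at B3LYP/def2-SVP serves as the estimate at B3LYP-D3(BJ)/def2-SVP, and 1.4 kcal/mol is what eight of ten keep within; a barrier by itself moves by 11.0 kcal/mol in the median, at least twice as far as a gap (0.8 kcal/mol); how true either level is lies outside these numbers.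

The gap of this pair moves by 0.9 kcal/mol, which lies within the 1.4 kcal/mol of eight in ten; and the order stands: the lower barrier is the ethyl member's at B3LYP/def2-SVP and at B3LYP-D3(BJ)/def2-SVP.

How often such an estimate holds was counted on some computed cases of the class; for further cases it may hold less often.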